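Start with what the drawing settles. The acetamido member is `CC(=O)Nc1c[cH:1][cH:6][cH:3][c:4]1[O:7][CH2:10][CH:9]=[CH2:8]>>CC(=O)NC1=C[CH:1]=[CH:6][C@@H:3]([CH2:8][CH:9]=[CH2:10])[C:4]1=[O:7]`, and the isopropyl member is `CC(C)c1c[cH:1][cH:6][cH:3][c:4]1[O:7][CH2:10][CH:9]=[CH2:8]>>CC(C)C1=C[CH:1]=[CH:6][C@@H:3]([CH2:8][CH:9]=[CH2:10])[C:4]1=[O:7]`. In both, O7 sits on the ring carbon C4 and carries the allyl chain through C10. C8 is the other end of that chain, and C3 is a ring neighbour of C4. O7-C10 breaks and C3-C8 forms in the same step, C4-O7 and C9-C10 rise to double bonds, C8-C9 drops to a single bond, and the ring loses its aromaticity. What differs is one group. It stands on the other ring neighbour of C4, which places it beside the carbon bearing O7 and two ring bonds from C3. It sits on neither atom of a bond that forms or breaks.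

What could a group do from that seat? The forecaster reasoned that O7 would take on negative charge as the allyl chain loosened. It reasoned that the hydrogen on the acetamido nitrogen would already be drawn to O7 in the reactant and would tighten its hold at the transition state. That hold should then favour the transition state over the reactant. The forecaster judged that the isopropyl group would offer no such help. It expected that group to unsettle the isopropyl reactant slightly. The forecaster concluded that the acetamido member would have the lower barrier by a gap it put a figure on.

Here the level is ωB97M-V/def2-TZVP//B3LYP-D3(BJ)/def2-SVP in the gas phase, energies are told in electronic energy and a barrier is measured from the reactant at its lowest located minimum, save where something else is named. Now the order of the two barriers. The blind forecast that the acetamido member would have the lower barrier holds: the barrier in electronic energy above the reactant at its lowest located minimum at ωB97M-V/def2-TZVP//B3LYP-D3(BJ)/def2-SVP in the gas phase for the acetamido member, 36.0 kcal/mol, is lower than that for the isopropyl member, 38.8 kcal/mol. In the calculation, the barrier in electronic energy above the reactant at its lowest located minimum at ωB97M-V/def2-TZVP//B3LYP-D3(BJ)/def2-SVP in the gas phase of the isopropyl member lies 2.8 kcal/mol above that of the acetamido member. As for the size of that gap, the blind forecast of 1.5 kcal/mol for the gap by which the acetamido member would lie below the other, both barriers taken in electronic energy above the reactant at its lowest located minimum at ωB97M-V/def2-TZVP//B3LYP-D3(BJ)/def2-SVP in the gas phase, came out 1.3 kcal/mol too small, which counts as a hit.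

What has to be known next is what each saddle point looks like. Bond orders are Wiberg bond orders in the IAO basis, at B3LYP-D3(BJ)/def2-SVP. The varied group stands next to C4, and O7 is bonded to C4. The bond to ask about now is O7-C10, and with it C3-C8. The optimised structure of the acetamido member has 2.28 Å for C3-C8 and 2.16 Å for O7-C10 at the transition state of the acetamido member. The isopropyl member has 2.23 Å for C3-C8 and 2.13 Å for O7-C10 at the transition state of the isopropyl member. How does the forming bond compare? Side by side, C3-C8 at the transition state of the isopropyl member, 2.23 Å, is shorter than that bond at the transition state of the acetamido member, 2.28 Å. And the breaking bond, and the progress of each bond? The two members are about the same in the O7-C10 distance, the share of its change in bond order that C3-C8 has made and the share of its change in bond order that O7-C10 has made, all at the transition state. Which bond has moved the more within each member? O7-C10 is further along than C3-C8 at the transition state of the acetamido member, and O7-C10 is further along than C3-C8 at the transition state of the isopropyl member. Where on the path does the saddle point stand? The transition state is central in both members.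

The step ends at a ring ketone with the allyl chain on C3, and that end needs a number too. The reaction energy in electronic energy between the reactant and the product, each at its lowest located minimum at ωB97M-V/def2-TZVP//B3LYP-D3(BJ)/def2-SVP in the gas phase for the isopropyl member, 7.5 kcal/mol, is higher than that for the acetamido member, 5.1 kcal/mol. A last question: how does the comparison of barriers look at the level of the geometries? The barrier in electronic energy above the reactant at its lowest located minimum at B3LYP-D3(BJ)/def2-SVP in the gas phase for the acetamido member, 29.4 kcal/mol, is lower than that for the isopropyl member, 33.0 kcal/mol.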